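`N#C[C:9]([CH:2]=[CH2:3])=[CH2:7].O=[N+]([O-])[C:6]#[C:5]C(F)(F)F`

The bonds that have to be made are C3-C6 and C7-C5, in the step `N#C[C:9]([CH:2]=[CH2:3])=[CH2:7].O=[N+]([O-])[C:6]#[C:5]C(F)(F)F>>N#C[C:9]1=[CH:2][CH2:3][C:6]([N+](=O)[O-])=[C:5](C(F)(F)F)[CH2:7]1`. Nothing is drawn as breaking outright. C3-C2 drops to a single bond, C9-C7 drops to a single bond, and C2-C9 rises to a double bond. C6-C5, drawn triple on the left, is drawn double on the right.

What does each partner bring? The molecule with the cyano group on C9 carries two methylene ends, C3 and C7. The other molecule carries the nitro group on C6 and the trifluoromethyl group on C5. C3 is joined to C6, C7 is joined to C5, and a six-membered ring closes.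

The step drawn here, read from left to right, is a Diels-Alder reaction with an alkyne as the dienophile.

Where was the geometry found? The saddle point and the minima on both sides were optimised at B3LYP-D3(BJ)/def2-SVP, and at the saddle point the reacting atoms form a ring of six atoms. Every other level here is a single point on those geometries. How far does the barrier differ from level to level? Which way does each shift go? How high is the barrier at each level?

An energy needs its convention before it can be read. Unless the sentence names something else, read every energy as electronic energy at B3LYP-D3(BJ)/def2-SVP in the gas phase and every barrier as measured from the separated molecules.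

The first of the other levels keeps the basis set of the geometry's own level. For this step, in electronic energy in the gas phase, the change from B3LYP-D3(BJ)/def2-SVP to PBE0-D3(BJ)/def2-SVP//B3LYP-D3(BJ)/def2-SVP moves the barrier, counted from the separated molecules, by 0.5 kcal/mol: the two values count as about the same.

The second differs in both functional and basis set. On this saddle point, in electronic energy in the gas phase, the change from B3LYP-D3(BJ)/def2-SVP to ωB97X-D/6-311+G(d,p)//B3LYP-D3(BJ)/def2-SVP raises the barrier, counted from the separated molecules, by 5.1 kcal/mol.

What, then, are the barriers themselves? Level after level on the same structures (the saddle point and the minima on both sides, from B3LYP-D3(BJ)/def2-SVP), the barrier in electronic energy above the separated molecules in the gas phase reads 5.6 kcal/mol at B3LYP-D3(BJ)/def2-SVP, 5.1 kcal/mol at PBE0-D3(BJ)/def2-SVP and 10.7 kcal/mol at ωB97X-D/6-311+G(d,p).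

Now the reaction energies, with the levels in the same order. The calculation gives a -86.5 kcal/mol reaction energy at B3LYP-D3(BJ)/def2-SVP in the gas phase, in electronic energy, between the separate, relaxed molecules of the two sides. Next comes a -96.6 kcal/mol reaction energy at PBE0-D3(BJ)/def2-SVP//B3LYP-D3(BJ)/def2-SVP in the gas phase, in electronic energy, between the separate, relaxed molecules of the two sides. The last entry is a -86.5 kcal/mol reaction energy at ωB97X-D/6-311+G(d,p)//B3LYP-D3(BJ)/def2-SVP in the gas phase, in electronic energy, between the separate, relaxed molecules of the two sides.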